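An acyl group changing partners inside one molecule: that is what the forecaster thought on seeing `C/[C:7]([O:9][C:5](N)=O)=[NH+:8]/[CH-:2]O` next to `C[C:7](=[O:9])[NH:8][CH:2](O)[C:5](N)=O`. I start there too and go atom by atom.

I read the drawing. C2 carries a formal negative charge and a hydroxyl group. N8 next to it carries the formal positive charge. C7 holds a methyl group and O9. O9 holds C5, the carbonyl carbon that also bears an amino group. In the product C5 sits on C2. So C2-C5 forms and C5-O9 breaks. I count the chain: C2, N8, C7, O9, C5. Five atoms, so the reacting atoms close a ring of five at the transition state.

Now the forecast. The forecaster reasoned that a reactant with separated charges should sit high in energy. It reasoned that the neutral product should be the more stable end, so the step should run strongly downhill. The forecaster pictured C2 as a strong nucleophile, with its electrophile kept close by the chain. The barrier should then be small, the forecaster argued, and should be paid mostly for pyramidalising C2 and bending the chain. The forecaster expected the cleavage at O9 to come largely after the making of the new bond, so the breaking bond should be only slightly stretched at the saddle point. The forming bond was expected to be still long there. The forecaster concluded that the transition state would be early and reactant-like.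

I go to the geometry. The breaking bond is my reference point, and the calculation gives C5-O9 at 1.38 Å at the reactant end of the path. At the saddle point it gives C5-O9 at 1.52 Å at the transition state. On that length: the forecast of 1.50 Å for C5-O9 was 0.02 Å too short, which counts as a hit. Next the new bond. The calculation puts C2-C5 at 2.44 Å, against C2-C5 at 1.55 Å at the product end of the path. On that distance: the blind forecast of 2.05 Å for C2-C5 at the transition state was 0.39 Å too short.

How far have the bonds come? I need a convention here: the bond orders are of Wiberg's kind, in the IAO basis and the charges are IAO charges, at B3LYP-D3(BJ)/def2-SVP. The calculation finds C2-C5 with a bond order of 0.21 at the transition state and C5-O9 with a bond order of 0.73. The two flanking bonds of the chain come out as C2-N8 with a bond order of 1.08 and C7-O9 with a bond order of 1.12. In terms of progress, C2-C5 has covered 21% of the way to its product bond order, and C5-O9 has covered 25% of the way to its product bond order. As an average, the two forming and breaking bonds have made 23% of their change in bond order on average. On the place of the saddle point: the blind forecast that the transition state would be early holds: the saddle point is early. As for the course of the path, the path runs in one stage.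

I check the charges at the two carbons. The calculation has C2 with a charge of -0.05 e at the reactant end of the path and C2 with a charge of -0.15 e at the transition state. For the carbonyl carbon it has C5 with a charge of 0.57 e at the reactant end of the path and C5 with a charge of 0.55 e at the transition state.

Only now the energies. A convention again: unless something else is named, an energy here is an electronic energy at ωB97M-V/def2-TZVP on geometries from B3LYP-D3(BJ)/def2-SVP in the gas phase, and a barrier is counted from the minimum at the reactant end of the path. For the whole step the calculation gives a -73.0 kcal/mol reaction energy in electronic energy between the minima at the two ends of the path at ωB97M-V/def2-TZVP//B3LYP-D3(BJ)/def2-SVP in the gas phase. For the climb it gives a barrier of 8.1 kcal/mol in electronic energy above the minimum at the reactant end of the path at ωB97M-V/def2-TZVP//B3LYP-D3(BJ)/def2-SVP in the gas phase. On the height: the blind forecast of 8.0 kcal/mol for the barrier in electronic energy above the minimum at the reactant end of the path at ωB97M-V/def2-TZVP//B3LYP-D3(BJ)/def2-SVP in the gas phase was 0.1 kcal/mol too low, which counts as a hit.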